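The forecaster could see the structures and the bonds that change, and it could see no energy, no length and no bond order from the calculation. Its whole evidence is the reaction as drawn, `N#CC/[C:5]([CH3:4])=[CH:7]/[CH:8]=[O:3]>>N#CC[C:5](=[CH2:4])/[CH:7]=[CH:8]\[OH:3]`.

The step drawn here, read from left to right, is a [1,5] sigmatropic shift of hydrogen from a methyl group, cis to the carbonyl group, to the oxygen of an enone or enal, giving a dienol.

What does the drawing settle? The chain runs C4-C5, then C5-C7, C7-C8 and C8-O3, and a cyanomethyl group on C5 appears on both sides. The H4-C4 bond breaks and the H4-O3 bond forms. C4-C5 rises to a double bond and C7-C8 rises to a double bond. C5-C7 drops to a single bond and C8-O3 drops to a single bond. C4 ends as a methylene end, and O3 ends as the hydroxyl oxygen of the dienol.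

How high should the barrier be? The forecaster reasoned that a carbon-hydrogen bond must break here with no acid or base to assist it. The forecaster also reasoned that flattening the reacting atoms into a ring would cost entropy.

Where should the transition state lie on the path? The forecaster judged that the dienol would be less stable than the starting aldehyde. It reasoned that a carbonyl would be traded for a carbon-carbon double bond and an enolic oxygen-hydrogen bond. The forecaster argued that this imbalance would push the transition state toward the product side. The carbon-hydrogen bond should then be considerably stretched, and the oxygen-hydrogen bond should already be fairly short. The forecaster concluded that the transition state would be late. The forecaster guessed a figure for the barrier and one for each of the two distances.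

Now the energies. Unless something else is named, barriers are counted from the minimum at the reactant end of the path and given in free energy (low modes after Grimme, 1 M), in the gas phase, at ωB97M-V/def2-TZVP//B3LYP-D3(BJ)/def2-SVP. The balance of the step comes to a reaction energy of 10.5 kcal/mol at ωB97M-V/def2-TZVP//B3LYP-D3(BJ)/def2-SVP in the gas phase, in free energy (low modes after Grimme, 1 M), between the minima at the two ends of the path. The climb comes out as a 28.6 kcal/mol barrier at ωB97M-V/def2-TZVP//B3LYP-D3(BJ)/def2-SVP in the gas phase, in free energy (low modes after Grimme, 1 M), above the minimum at the reactant end of the path. The blind forecast of 36.0 kcal/mol for the barrier in free energy (low modes after Grimme, 1 M) above the minimum at the reactant end of the path at ωB97M-V/def2-TZVP//B3LYP-D3(BJ)/def2-SVP in the gas phase proved 7.4 kcal/mol too high.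

What kind of path leads over that barrier? The path runs in one stage. The saddle point has a single imaginary frequency of 1744i cm-1. H4-O3 makes up 53% of the stretching of the two forming and breaking bonds in the imaginary mode, and H4-C4 makes up 47% of the stretching of the two forming and breaking bonds in the imaginary mode.

Next come the two distances, starting with the bond that breaks. The path opens with H4-C4 measuring 1.10 Å at the reactant end of the path. The optimised saddle point has H4-C4 measuring 1.41 Å at the transition state. The forecast of 1.40 Å for H4-C4 proved 0.01 Å too short, which counts as a hit.

The bond that forms comes next. The path closes with H4-O3 measuring 0.97 Å at the product end of the path. In the optimised saddle point the calculation has H4-O3 measuring 1.24 Å at the transition state. The forecast of 1.26 Å for H4-O3 proved 0.02 Å too long, which counts as a hit.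

The remaining questions concern electrons, and they need a definition. By bond order is meant the Wiberg bond order in the IAO basis, by charge the IAO charge, at B3LYP-D3(BJ)/def2-SVP.

How is charge spread over the three atoms that exchange the hydrogen? For the migrating hydrogen the calculation places 0.17 e on H4 at the reactant end of the path and 0.27 e on H4 at the transition state. The carbon that gives it up shows -0.40 e on C4 at the reactant end of the path and -0.46 e on C4 at the transition state. The oxygen that receives it shows -0.40 e on O3 at the reactant end of the path and -0.40 e on O3 at the transition state.

What has happened to the bonds of the chain at the saddle point? The carbon atoms are linked by a C4-C5 bond order of 1.37, a C5-C7 bond order of 1.39 and a C7-C8 bond order of 1.38. The link to the oxygen stands at a C8-O3 bond order of 1.45.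

Finally, how far have the two bonds to the migrating hydrogen come? The structure holds an H4-O3 bond order of 0.43 and an H4-C4 bond order of 0.42. H4-O3 has made 52% of its change in bond order, and H4-C4 has made 56% of its change in bond order. The two forming and breaking bonds have made 54% of their change in bond order on average. The same structure has a synchronicity of 0.96 at the transition state. At the transition state, H4-C4 and H4-O3 are about equally far along. The blind forecast that the transition state would be late does not hold: this is a central transition state.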